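What could the forecaster see? It saw the structures and the bonds that change. It saw no number of the calculation, neither an energy nor a length. I start where it started, with the step as drawn: `CN1[CH2:9][CH:3]=[C:5](c2cccc(Cl)c2)[CH2:8]1>>Cn1[cH:9][cH:3][c:5](-c2cccc(Cl)c2)[cH:8]1.[H][H]`.

As drawn, from left to right, this step is a loss of dihydrogen from a five-membered ring (a 1,4-elimination across the ring).

I read the ring before anything else. It has five atoms: the nitrogen, C9, C3, C5 and C8. The nitrogen carries a methyl group. C5 carries a phenyl ring, with a chlorine meta to the link. C3 and C5 share the drawn double bond. C8 and C9 both stand on the nitrogen. H8 sits on C8, and H9 sits on C9. Two bonds break, H9-C9 and C8-H8. One bond forms, H9-H8. On the right side the ring keeps its methyl group and its chlorophenyl group, and the two hydrogens have left as one molecule. I commit to that reading and go on.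

Now I follow the forecaster's reasoning. The forecaster reasoned that the two hydrogens would be delivered to each other across the ring in one cyclic motion. It reasoned that no diradical would be needed. It thought the geometry would force both carbon-hydrogen bonds to stretch before the new bond gave much back. The forecaster expected the nitrogen lone pair to ease the departure of the hydrogens somewhat. It thought the chlorophenyl group would extend the forming ring's conjugation a little. The forecaster judged the chlorine a spectator. It reasoned that a step running downhill should have no late transition state. It reasoned that the strong bonds being broken should keep the transition state from being early. It guessed a central transition state. The forecaster pictured both carbon-hydrogen bonds strongly stretched and H9-H8 already largely formed. It guessed a figure for the barrier and a length for H9-H8 and for C8-H8.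

I leave the reasoning there and move to the calculation. I fix the ground rules: energies are given in electronic energy with zero-point energy at ωB97M-V/def2-TZVP//B3LYP-D3(BJ)/def2-SVP in the gas phase, unless something else is named, and a barrier is counted from the reactant at its lowest located minimum.

What does the whole step deliver? For the overall balance I have a -1.6 kcal/mol reaction energy in electronic energy with zero-point energy between the separate, relaxed molecules of the two sides at ωB97M-V/def2-TZVP//B3LYP-D3(BJ)/def2-SVP in the gas phase.

How high is the climb? Keeping the structures of the saddle point and of the minima on both sides as B3LYP-D3(BJ)/def2-SVP gave them, the barrier in electronic energy with zero-point energy above the reactant at its lowest located minimum in the gas phase is 41.1 kcal/mol at B3LYP-D3(BJ)/def2-SVP, 41.9 kcal/mol at B3LYP-D3(BJ)/def2-TZVP, 44.2 kcal/mol at M06-2X/def2-TZVP, 44.3 kcal/mol at ωB97X-D/def2-SVP and 43.3 kcal/mol at ωB97M-V/def2-TZVP. The blind forecast of 40.0 kcal/mol for the barrier in electronic energy with zero-point energy above the reactant at its lowest located minimum at ωB97M-V/def2-TZVP//B3LYP-D3(BJ)/def2-SVP in the gas phase lies 3.3 kcal/mol under the calculated value.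

Does the medium matter? Going from the gas phase to a conductor-like polarizable continuum model of acetonitrile at B3LYP-D3(BJ)/def2-SVP, in electronic energy, lowers the barrier, counted from the reactant at its lowest located minimum, by 1.2 kcal/mol. For the other solvent, going from the gas phase to a conductor-like polarizable continuum model of toluene at B3LYP-D3(BJ)/def2-SVP, in electronic energy, moves the barrier, counted from the reactant at its lowest located minimum, by 0.7 kcal/mol, which counts as about the same.

I go to the geometry now, one bond at a time. I take the bond that forms. The calculation has H9-H8 at 0.76 Å at the product end of the path, and H9-H8 at 1.12 Å at the transition state. The forecast of 1.00 Å for H9-H8 is 0.12 Å shorter than the calculated value.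

Now the bond that breaks on C8. The optimised structures carry C8-H8 at 1.12 Å at the reactant end of the path and C8-H8 at 1.49 Å at the transition state. The forecast of 1.45 Å for C8-H8 is 0.04 Å shorter than the calculated value and counts as a hit.

The bond on C9 is the partner to check. Here I find H9-C9 at 1.12 Å at the reactant end of the path and H9-C9 at 1.51 Å at the transition state. Setting the two side by side, H9-C9 at the transition state, 1.51 Å, and C8-H8, 1.49 Å, are about the same.

Which motion carries the molecule over the top? The calculation finds a single imaginary frequency of 1644i cm-1. H9-H8 makes up 59% of the stretching of the three forming and breaking bonds in the imaginary mode. The two carbon-hydrogen bonds share the remainder: H9-C9 makes up 21% of the stretching of the three forming and breaking bonds in the imaginary mode, and C8-H8 makes up 21% of the stretching of the three forming and breaking bonds in the imaginary mode.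

Next I want charges and bond orders, and I define them. Here the charges are IAO charges and the bond orders are of Wiberg's kind, in the IAO basis, at B3LYP-D3(BJ)/def2-SVP.

I begin with the two hydrogens. For H9 I note a charge of 0.10 e on H9 at the reactant end of the path and a charge of -0.02 e on H9 at the transition state. For H8 I note a charge of 0.09 e on H8 at the reactant end of the path and a charge of -0.02 e on H8 at the transition state.

Now the three bonds that form and break. I write down an H9-H8 bond order of 0.39, an H9-C9 bond order of 0.47 and a C8-H8 bond order of 0.49. The bond order of H9-C9 at the transition state, 0.47, and that of C8-H8, 0.49, are about the same. The ring bonds change too, and I write them down in the same way: a C9-C3 bond order of 1.22 at the transition state, a C5-C8 bond order of 1.17 and a C3-C5 bond order of 1.58.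

How does the path run? The path runs in one stage. Along the path H9-C9 and C8-H8 change together, and along the path H9-C9 and H9-H8 change together. At the transition state, H9-C9 and C8-H8 are about equally far along.

How far has each bond come? H9-H8 stands at 39% of its change in bond order at the transition state. H9-C9 stands at 49% of its change in bond order. C8-H8 stands at 47% of its change in bond order. On average the three forming and breaking bonds stand at 45% of their change in bond order. The blind forecast that the transition state would be central holds: this is a central transition state.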